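`C[N:5]=[N+:3]=[N-:4].Fc1c(F)c(F)c([C:9]#[CH:7])c(F)c1F>>C[n:5]1[n:3][n:4][c:9](-c2c(F)c(F)c(F)c(F)c2F)[cH:7]1`

`C[N:5]=[N+:3]=[N-:4].COc1cccc([C:9]#[CH:7])c1>>COc1cccc(-[c:9]2[n:4][n:3][n:5](C)[cH:7]2)c1`

Each of the two reactions drawn here, read from left to right, is a 1,3-dipolar cycloaddition of an azide to an alkyne.

The azide is the same in both: methyl azide, a chain of three nitrogens with the methyl group on N5, N3 in the middle bearing the formal positive charge, and N4 at the end bearing the formal negative charge. The alkyne unit is the same as well: a terminal triple bond C7-C9, with hydrogen on C7 and an aryl ring on C9. In the pentafluorophenyl member and the 3-methoxyphenyl member alike, two bonds form, N5-C7 and N4-C9, and these close a ring of five atoms: N5, N3, N4, C9 and C7. No bond is drawn as breaking. N5-N3, N3-N4 and C7-C9 remain as connections and become bonds of the new ring, and the formal charges of the azide are absent from the drawn product.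

The one group that differs sits directly on C9, an atom that gains a bond. In the pentafluorophenyl member it is a benzene ring with fluorine on each of its five free positions. In the 3-methoxyphenyl member it is a benzene ring with one methoxy group, meta to the ring carbon joined to C9, and hydrogen on the other free positions. Each product is a triazole in which C7 keeps its hydrogen and lies between N5, with the methyl group, and C9, with the aryl ring.

The geometries come from B3LYP-D3(BJ)/def2-SVP for both levels; the two barriers have one kind of zero: the separated molecules; no lower barrier is named where the two lie within 1.0 kcal/mol; electronic energy and the gas phase hold for every barrier here.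

The barriers at M06-2X/def2-TZVP are 21.0 kcal/mol for the pentafluorophenyl member and 23.0 kcal/mol for the 3-methoxyphenyl member: the two lie 2.0 kcal/mol apart, and the pentafluorophenyl member has the lower barrier.

At ωB97M-V/def2-TZVP, the pentafluorophenyl member has a barrier of 18.7 kcal/mol and the 3-methoxyphenyl member one of 20.5 kcal/mol; the gap is 1.8 kcal/mol, and the lower barrier is the pentafluorophenyl member's.

From M06-2X/def2-TZVP to ωB97M-V/def2-TZVP the pentafluorophenyl member's barrier moves by -2.3 kcal/mol and the 3-methoxyphenyl member's by -2.5 kcal/mol: the gap (the 3-methoxyphenyl member's barrier less the pentafluorophenyl member's) goes from +2.0 kcal/mol to +1.8 kcal/mol and so moves by 0.2 kcal/mol.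

Taking the counted pairs of the class together, 420 pairs of 327 reactions, barriers move by 2.6 kcal/mol in the median, gaps by 0.1 kcal/mol, each taken without its sign; in eight of ten pairs the gap moves by 0.3 kcal/mol at most; where the gap is called at M06-2X/def2-TZVP, in 229 pairs, the order holds at ωB97M-V/def2-TZVP in 217, turns in none and is too close to call in 12; this pair is one of those counted.

Where a further pair of the class comes in, the estimate of the gap at ωB97M-V/def2-TZVP is the gap at M06-2X/def2-TZVP, to within 0.3 kcal/mol in eight cases of ten; the barriers themselves move at least twice as far: 2.6 kcal/mol in the median against 0.1 kcal/mol; none of these numbers says how accurate either level is.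

This pair's own move of the gap, 0.2 kcal/mol, lies within the 0.3 kcal/mol of eight in ten; the order of the two holds, with the pentafluorophenyl member the lower at M06-2X/def2-TZVP as at ωB97M-V/def2-TZVP.

How often such an estimate holds was counted on some computed cases of the class; for further cases it may hold less often.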